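Before any calculation, a forecaster could see the structures, the bonds that change, the level, the medium and the question asked; it could see no computed number. The step as drawn is `C[Si](C)(C)[C@@H:6]1[C:3](=O)[CH:9]=[C:4]1CC#N>>C[Si](C)(C)/[CH:6]=[C:4](/CC#N)[CH:9]=[C:3]=O`. As drawn, from left to right, this step is an electrocyclic ring opening of a cyclobutenone to a vinylketene.

The reactant contains a four-membered ring with one carbonyl group and one carbon-carbon double bond in it. A trimethylsilyl group and a hydrogen stand on C6, which is bonded to the carbonyl carbon C3 and to C4. C4 bears the cyanomethyl group and a double bond to C9, and C9 is bonded to C3. Reading across the arrow, C3-C6 breaks and the ring opens. One bond breaks and none forms. C3-C9 rises to a double bond, C4-C6 rises to a double bond, and C9-C4 drops to a single bond. The oxygen stays on C3, which ends up as the central carbon of the ketene at the end of an open chain of four carbons, and both groups stay where they were, on C6 and on C4.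

The forecaster reasoned that the barrier would be paid for by breaking the ring single bond C3-C6. It reasoned that the opening of the four-membered ring would recover part of that cost. The forecaster judged that the groups would matter mainly through the twisting of C6. The silyl group on C6 should accept density from the breaking bond and should lower the barrier against the bare ring. The forecaster argued that this group would have to rotate inward to reach the same side of the new double bond as the ketene carbon, and it reasoned that this turn would cost some of that advantage. The cyanomethyl group on C4 was expected to act as a spectator that should change little. The forecaster concluded that a net lowering would remain against the bare ring.

For the shape of the path, the forecaster expected the opening to be mildly endothermic because conjugation would offset only part of the cost. The forecaster reasoned that the transition state should therefore sit near the middle of the path. The forecaster guessed a length for C3-C6 at that point from the same picture of a bond caught midway, and it thought the conrotation would be about midway too.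

Three things remain for the calculation to settle: the stretched bond, the look of the saddle point and the height of the climb. For the structures, the charges are IAO charges and the bond orders are of Wiberg's kind, in the IAO basis, at B3LYP-D3(BJ)/def2-SVP. How far has C3-C6 stretched at the saddle point? The optimised structures put C3-C6 at 1.57 Å at the reactant end of the path and C3-C6 at 2.16 Å at the transition state. The forecast of 2.10 Å for C3-C6 came out 0.06 Å too short, which counts as a hit.

How far have the ring bonds come at that point? The bond that breaks keeps a C3-C6 bond order of 0.40, and C3-C6 has covered 59% of the way to its product bond order. The three other ring bonds show a C3-C9 bond order of 1.33, a C4-C6 bond order of 1.36 and a C9-C4 bond order of 1.38. The blind forecast that the transition state would be central holds: the saddle point is central. Along the path the bonds change in one stage.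

What do the two ends of the breaking bond carry? The carbonyl end has a charge of 0.39 e on C3 at the reactant end of the path, next to a charge of 0.41 e on C3 at the transition state. At the silyl-bearing end stand a charge of -0.44 e on C6 at the reactant end of the path and a charge of -0.51 e on C6 at the transition state.

Energies need a convention: the level is ωB97M-V/def2-TZVP//B3LYP-D3(BJ)/def2-SVP in the gas phase and the energies are given in electronic energy, unless something else is named; a barrier is counted from the minimum at the reactant end of the path. For the overall change the calculation has a reaction energy in electronic energy between the minima at the two ends of the path at ωB97M-V/def2-TZVP//B3LYP-D3(BJ)/def2-SVP in the gas phase that comes to 0.5 kcal/mol. How high is the climb, and how does it respond to continuum media and to the choice of method? Going from the gas phase to a conductor-like polarizable continuum model of acetonitrile at B3LYP-D3(BJ)/def2-SVP, in electronic energy, raises the barrier, counted from the reactant at its lowest located minimum, by 1.1 kcal/mol, and going from the gas phase to the SMD (solvation model based on density) continuum model of acetonitrile at B3LYP-D3(BJ)/def2-SVP, in electronic energy, raises the barrier, counted from the reactant at its lowest located minimum, by 1.2 kcal/mol. Going from the gas phase to a conductor-like polarizable continuum model of toluene at B3LYP-D3(BJ)/def2-SVP, in electronic energy, moves the barrier, counted from the reactant at its lowest located minimum, by 0.6 kcal/mol, which counts as about the same, and going from the gas phase to the SMD (solvation model based on density) continuum model of toluene at B3LYP-D3(BJ)/def2-SVP, in electronic energy, moves the barrier, counted from the reactant at its lowest located minimum, by 0.8 kcal/mol, which counts as about the same. With the saddle point and the minima on both sides kept as optimised at B3LYP-D3(BJ)/def2-SVP, the barrier in electronic energy above the minimum at the reactant end of the path in the gas phase comes to 21.6 kcal/mol at B3LYP-D3(BJ)/def2-SVP, 23.5 kcal/mol at M06-2X/def2-TZVP, 26.0 kcal/mol at ωB97X-D/6-311+G(d,p), 25.2 kcal/mol at ωB97X-D/def2-TZVP and 23.9 kcal/mol at ωB97M-V/def2-TZVP. The blind forecast of 29.0 kcal/mol for the barrier in electronic energy above the minimum at the reactant end of the path at ωB97M-V/def2-TZVP//B3LYP-D3(BJ)/def2-SVP in the gas phase came out 5.1 kcal/mol too high.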